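`CC(C)[C@@:7]1(F)[CH:1]=[CH:9][C:3]1=O`

Two groups sit on C7, an isopropyl group and a fluorine atom, and that carbon carries no hydrogen. The reactant is `CC(C)[C@@:7]1(F)[CH:1]=[CH:9][C:3]1=O`. Its ring has four carbon atoms and holds one carbon-carbon double bond and one ketone carbonyl group. C7 is bonded within the ring to C3 and to C1, and as drawn it is a stereocentre. C3 is the carbonyl carbon and bears the oxygen atom. C1 and C9 carry one hydrogen each and are the two ends of the ring's double bond; C1 is the neighbour of C7, and C9 is the neighbour of C3. The isopropyl group and the fluorine atom thus stand directly on one end of the bond that is to break, and the carbonyl oxygen stands on the other end.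

The reaction is a single step with one partner, and the product is an isomer of the reactant: `CC(C)[C@@:7]1(F)[CH:1]=[CH:9][C:3]1=O>>CC(C)/[C:7](F)=[CH:1]/[CH:9]=[C:3]=O`. C3-C7 breaks, and the ring is gone. In the same step, C1-C7 rises to a double bond, C3-C9 rises to a double bond, and C9-C1 drops to a single bond.

The product, `CC(C)/[C:7](F)=[CH:1]/[CH:9]=[C:3]=O`, is an open chain that runs C7, C1, C9, C3 and ends in the oxygen atom. The isopropyl group and the fluorine atom both remain on C7, which is now a doubly bonded chain end and a stereocentre no longer. As drawn, the isopropyl group stands trans to C9 across the new double bond, and the fluorine atom stands cis to it. C1 and C9 each keep their hydrogen. C3 keeps its oxygen and now carries two double bonds, one to C9 and one to that oxygen.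

35 reactions that we have computed ourselves make up a card of this reaction's class: each, as drawn, an electrocyclic ring opening of a cyclobutenone to a vinylketene, each with a path that joins its two ends; all of them lie outside the larger kinds of reactant in this class, and have an alkyl group as their varied group. At ωB97M-V/def2-TZVP//B3LYP-D3(BJ)/def2-SVP in the gas phase, all energies are electronic; a barrier counts from the minimum at the reactant end of the path. The card's barriers have a median of 31.8 kcal/mol; eight of ten lie between 25.5 kcal/mol and 37.3 kcal/mol. As an estimate for a member left out, the median of the others has a mean absolute error of 3.9 kcal/mol; for 34% of the members it lies within two kcal/mol. The card's estimate for this reaction, made without it, comes to 31.6 kcal/mol. The barrier from the calculation itself is 37.6 kcal/mol. This barrier lies over the upper end of the span in which eight of ten of the card's barriers lie. The estimate missed by 6.0 kcal/mol, too low; that is larger than the card's mean error of 3.9 kcal/mol. At the saddle point, C3-C7 measures 2.10 Å to 2.17 Å in eight of ten of the card's reactions, 2.12 Å by the card's estimate and 2.11 Å in the calculation. The saddle point is central, judged by how far the bond changes have come.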